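Student: How high is the barrier of this ring closure, and how far does the number differ from one level of theory to the next?

Tutor: Let us begin with the drawing, and take it slowly. `C[C:8]#[N+:3][CH2-:6].C[C:5](C(F)F)=[CH2:7]>>C[C:8]1=[N:3][CH2:6][C@@:5](C)(C(F)F)[CH2:7]1` On the left, C8 carries a methyl group and is triple-bonded to N3, which has a formal plus charge. N3 also bears C6, a methylene end with a formal minus charge. In the alkene, C5 carries a methyl group and a difluoromethyl group, while C7 is the methylene end of the double bond.

Now look at the right side. Two bonds form, C8-C7 and C6-C5, so a five-membered ring closes through C8, N3, C6, C5 and C7. C7-C5 drops to a single bond, and C8-N3 drops from a triple to a double bond. Both groups on C5 stay where they were, and the methyl group stays on C8.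

The step drawn here, read from left to right, is a 1,3-dipolar cycloaddition of a nitrile ylide to an alkene.

The saddle point and the minima on both sides were optimised at B3LYP-D3(BJ)/def2-SVP. Every other level we meet here is a single point on those geometries. That leaves three questions for us. How high is the saddle point? What changes when the count starts from the complex of the two partners? What do the other levels give?

We need one convention for the energies. Unless the sentence names something else, read every energy as electronic energy at B3LYP-D3(BJ)/def2-SVP in the gas phase and every barrier as measured from the separated molecules.

So, how high is the saddle point? The calculation finds a barrier that comes to 1.9 kcal/mol above the separated molecules, in electronic energy at B3LYP-D3(BJ)/def2-SVP in the gas phase. For the step from end to end, it has a -73.0 kcal/mol reaction energy between the separate, relaxed molecules of the two sides, in electronic energy at B3LYP-D3(BJ)/def2-SVP in the gas phase.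

And if the count starts at the complex? Then the step has a barrier that comes to 7.6 kcal/mol above the complex of the two partners, in electronic energy at B3LYP-D3(BJ)/def2-SVP in the gas phase. Counted from the complex of the two partners the barrier in electronic energy at B3LYP-D3(BJ)/def2-SVP in the gas phase is 5.7 kcal/mol higher than counted from the separated molecules. One caution: in a basis of this size each partner borrows the other's basis functions once the two are close, which lowers the complex and the transition state by a few kcal/mol against the separated molecules (basis-set superposition).

Now for the single points, taking one basis set and then one further functional. We start with B3LYP-D3(BJ)/def2-TZVP, which changes the basis set.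

At that next level the step has a barrier that comes to 4.4 kcal/mol above the separated molecules, in electronic energy at B3LYP-D3(BJ)/def2-TZVP//B3LYP-D3(BJ)/def2-SVP in the gas phase. Going from B3LYP-D3(BJ)/def2-SVP to B3LYP-D3(BJ)/def2-TZVP//B3LYP-D3(BJ)/def2-SVP, in electronic energy in the gas phase, raises the barrier, counted from the separated molecules, by 2.5 kcal/mol. From end to end, the same level has a -67.2 kcal/mol reaction energy between the separate, relaxed molecules of the two sides, in electronic energy at B3LYP-D3(BJ)/def2-TZVP//B3LYP-D3(BJ)/def2-SVP in the gas phase.

The third level, PBE0-D3(BJ)/def2-TZVP, keeps that basis set. Here the step has a barrier that comes to 3.0 kcal/mol above the separated molecules, in electronic energy at PBE0-D3(BJ)/def2-TZVP//B3LYP-D3(BJ)/def2-SVP in the gas phase. From end to end, the calculation has a -79.1 kcal/mol reaction energy between the separate, relaxed molecules of the two sides, in electronic energy at PBE0-D3(BJ)/def2-TZVP//B3LYP-D3(BJ)/def2-SVP in the gas phase. Set against the geometry's own level, going from B3LYP-D3(BJ)/def2-SVP to PBE0-D3(BJ)/def2-TZVP//B3LYP-D3(BJ)/def2-SVP, in electronic energy in the gas phase, raises the barrier, counted from the separated molecules, by 1.1 kcal/mol.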